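On seeing the two structures, the forecaster thought of a cycloaddition in which a four-atom unit containing oxygen meets a two-carbon alkene. Partner A is `[CH2:1]=[C:7](Br)[CH:5]=[O:4]`, which bears C1, O4, C5 and C7, and partner B is `[CH2:8]=[CH:2]OCC`, which bears C2 and C8. As drawn, `Br[C:7](=[CH2:1])[CH:5]=[O:4].CCO[CH:2]=[CH2:8]>>CCO[C@@H:2]1[CH2:1][C:7](Br)=[CH:5][O:4][CH2:8]1` closes a six-membered ring. C1-C2 forms as a carbon-carbon bond and O4-C8 forms as a carbon-oxygen bond, while inside the ring the double bonds are redrawn.

The forecaster reasoned that the ethoxy group should push electron density into the vinyl ether. It reasoned that the aldehyde group and the bromine on C7 would pull density out of the four-atom unit. The forecaster argued that charge would flow from the ether into its counterpart mainly along the carbon-carbon contact, so that this contact should be the shorter one at the saddle point. The carbon-oxygen contact was expected to remain clearly longer, since negative charge would gather on O4 in the meantime. The forecaster assumed that bromine would bring the accepting orbital down and that the ether oxygen would bring the donating orbital up, so the climb should cost little energy. With forming bonds expected to be long and the ring expected to need little reshaping, the forecaster concluded that the transition state would be early.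

The geometry comes before anything else. At the saddle point the reacting atoms form a ring of six atoms in the exo arrangement, and the path has a single stage. The optimised structure has C1-C2 at 2.02 Å at the transition state, against C1-C2 at 1.54 Å at the product end of the path. The blind forecast of 2.05 Å for C1-C2 at the transition state was 0.03 Å too long, which counts as a hit. The other new contact is found with O4-C8 at 2.06 Å, and it ends with O4-C8 at 1.43 Å at the product end of the path. For this carbon-oxygen distance, the blind forecast of 2.55 Å for O4-C8 at the transition state was 0.49 Å too long.

The frontier orbitals of the two molecules are the next question. Partner B has the HOMO of partner B at -6.2 eV at B3LYP-D3(BJ)/def2-SVP, and partner A has the LUMO of partner A at -2.4 eV at B3LYP-D3(BJ)/def2-SVP. On the two possible pairings, the gap from the HOMO of partner B to the LUMO of partner A at B3LYP-D3(BJ)/def2-SVP, 3.8 eV, is smaller than the gap from the HOMO of partner A to the LUMO of partner B at B3LYP-D3(BJ)/def2-SVP, 8.3 eV.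

Now the energies can be taken up, and a convention is needed: what follows is electronic energy at ωB97M-V/def2-TZVP on geometries from B3LYP-D3(BJ)/def2-SVP in the gas phase wherever nothing else is named, with each barrier counted from the separated molecules. The climb can be split into the cost of reshaping each molecule and what the reshaped molecules give back on meeting. In that split, the 21.2 kcal/mol of electronic energy to distort partner A, the 15.2 kcal/mol of electronic energy to distort partner B and the electronic interaction energy of -12.1 kcal/mol between them add up to the barrier of 24.3 kcal/mol in electronic energy above the separated molecules at B3LYP-D3(BJ)/def2-SVP in the gas phase. Between the two reshaping costs, the electronic distortion energy of partner A at B3LYP-D3(BJ)/def2-SVP in the gas phase, 21.2 kcal/mol, is larger than that of partner B, 15.2 kcal/mol. The ring closure as a whole comes with a -27.7 kcal/mol reaction energy in electronic energy between the separate, relaxed molecules of the two sides at ωB97M-V/def2-TZVP//B3LYP-D3(BJ)/def2-SVP in the gas phase. With the single-point energy on the same geometry, the calculation finds a barrier in electronic energy above the separated molecules at ωB97M-V/def2-TZVP//B3LYP-D3(BJ)/def2-SVP in the gas phase that comes to 31.9 kcal/mol. The blind forecast of 16.0 kcal/mol for the barrier in electronic energy above the separated molecules at ωB97M-V/def2-TZVP//B3LYP-D3(BJ)/def2-SVP in the gas phase was 15.9 kcal/mol too low.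

What remains is how far the bonds have changed at the saddle point. As a matter of definition, the charges are IAO charges and the bond orders are of Wiberg's kind, in the IAO basis, at B3LYP-D3(BJ)/def2-SVP. For the carbon-carbon contact, C1-C2 stands at 50% of its change in bond order at the transition state, and for the carbon-oxygen contact, O4-C8 stands at 39% of its change in bond order. The bonds inside the four-atom unit show a C1-C7 bond order of 1.36, a C7-C5 bond order of 1.39 and a C5-O4 bond order of 1.46. The alkene of partner B shows a C2-C8 bond order of 1.37. On average the two forming bonds stand at 45% of their change in bond order. On the position of the saddle point along the path, the blind forecast that the transition state would be early does not hold: the transition state is central.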